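Look at the groups around the reacting atoms in `Fc1cc(F)cc(/[CH:3]=[CH:2]/[CH2:7][B:8]2OCCO2)c1>>Fc1cc(F)cc([C@@H:3]([CH:2]=[CH2:7])[B:8]2OCCO2)c1`: an aryl ring on C3, a boron atom on C7. The step drawn here, read from left to right, is a 1,3-borotropic shift of an allylboron compound.

What is the reactant, `Fc1cc(F)cc(/[CH:3]=[CH:2]/[CH2:7][B:8]2OCCO2)c1`? Its aryl ring is a phenyl ring with two fluorine atoms, each meta to the ring carbon that carries C3. C3 bears that ring and one hydrogen, and a double bond joins it to C2. C2 bears one hydrogen and C7. As drawn, the double bond is trans: the aryl ring and C7 lie on opposite sides of it. C7 is a methylene carbon with two hydrogens, and it links C2 to B8.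

And what does the boron carry besides C7? Two oxygen atoms, and these belong to a ring. Count that ring in the drawing: boron, oxygen, carbon, carbon, oxygen, five atoms in all, with a two-carbon bridge between the oxygens.

Which bonds change? Between the boron and the three-carbon chain, B8-C7 breaks and B8-C3 forms. Within the chain, C2-C3 drops to a single bond and C7-C2 rises to a double bond. The five-membered ring and the aryl ring with its fluorine atoms come through unchanged.

What is new in the product, `[CH2:7]=[CH:2][C@@H:3]([B:8]1OCCO1)c1cc(F)cc(F)c1`? C3 now bears four different groups: the aryl ring, a hydrogen, the boron and a vinyl group made up of C2 and C7. It is drawn with one defined configuration, and C7 is now a terminal methylene.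

Geometries from B3LYP-D3(BJ)/def2-SVP; on them electronic energies in the gas phase, barriers from the reactant at its lowest located minimum. This step's barrier reads 38.9 kcal/mol at M06-2X/def2-TZVP and 40.5 kcal/mol at ωB97M-V/def2-TZVP, a move by +1.6 kcal/mol. For that change the class's median is +1.5 kcal/mol over 47 steps computed alike; eight of ten lie between +1.2 kcal/mol and +1.7 kcal/mol; this step lies inside that span. In eight of ten or more of these steps the class's median, added to the barrier at M06-2X/def2-TZVP, gave the barrier at ωB97M-V/def2-TZVP to within 0.3 kcal/mol: on a next step of the class computed alike allow for that much. On this step itself 38.9 kcal/mol with the median added gives 40.4 kcal/mol, 0.1 kcal/mol from the 40.5 kcal/mol at ωB97M-V/def2-TZVP: within that allowance.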